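Start with what the forecaster could see, and what not. It had the structures, the bonds that change, the level and the medium, and it had no number from the calculation. You get the same view: `COc1cccc([C:5](=[O:4])[CH2:7][C:3](=[O:2])[O-:6])c1>>COc1cccc([C:5]([O-:4])=[CH2:7])c1.[C:3](=[O:2])=[O:6]`. As drawn, from left to right, this step is a loss of carbon dioxide from a beta-keto carboxylate.

Read the drawing from left to right. The aromatic ring carries a methoxy group, and it also bears the carbonyl carbon C5, which is double-bonded to O4. C5 is joined to the methylene carbon C7, and C7 is joined to the carboxylate carbon C3, which bears O2 and O6. The formal negative charge stands on O6 on the left and on O4 on the right. What has to happen? C3-C7 breaks, and it is the one bond drawn as breaking. No bond is drawn as forming. On the right you find two species: carbon dioxide, made of C3, O2 and O6, and the aryl fragment. In that fragment C7-C5 rises to a double bond and C5-O4 drops to a single bond, while in the carbon dioxide O6-C3 rises to a double bond.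

So how high should the climb be, if you have only that drawing? The forecaster reasoned that the free carboxylate was a poor leaving system. It argued that the charge would have to pass entirely through the breaking bond onto O4. It expected the free energy to come out somewhat below the enthalpy because two fragments were being released.

And what should the saddle point look like? The forecaster pictured a late transition state. It reasoned that C3-C7 would have to stretch considerably before the charge had moved and before the carbon dioxide fragment had become nearly linear. It expected the distance to lie well beyond a normal single bond, and it expected a geometry that looked more like the products than the reactant.

Now turn to the calculation. Unless something else is named, barriers are counted from the minimum at the reactant end of the path and given in free energy (low modes after Grimme, 1 M), in a conductor-like polarizable continuum model of water, at ωB97M-V/def2-TZVP//B3LYP-D3(BJ)/ma-def2-SVP (with p functions on hydrogen); the geometries were optimised in that medium too.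

How high is the climb? The calculation gives a barrier of 21.0 kcal/mol at ωB97M-V/def2-TZVP//B3LYP-D3(BJ)/ma-def2-SVP (with p functions on hydrogen) in a conductor-like polarizable continuum model of water, in free energy (low modes after Grimme, 1 M), above the minimum at the reactant end of the path. The blind forecast of 24.0 kcal/mol for the barrier in free energy (low modes after Grimme, 1 M) above the minimum at the reactant end of the path at ωB97M-V/def2-TZVP//B3LYP-D3(BJ)/ma-def2-SVP (with p functions on hydrogen) in a conductor-like polarizable continuum model of water came out 3.0 kcal/mol too high.

And the step as a whole? Between its two ends you have a reaction energy of 17.1 kcal/mol at ωB97M-V/def2-TZVP//B3LYP-D3(BJ)/ma-def2-SVP (with p functions on hydrogen) in a conductor-like polarizable continuum model of water, in free energy (low modes after Grimme, 1 M), between the minima at the two ends of the path.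

Next comes the breaking bond itself, the one you read off the drawing at the start. You begin from C3-C7 measuring 1.56 Å at the reactant end of the path and arrive at C3-C7 measuring 2.54 Å at the transition state. The forecast of 2.10 Å for C3-C7 came out 0.44 Å too short.

Distances give you one bond at a time, so look at the bonding across the whole fragment as well. The charges are IAO charges and the bond orders are of Wiberg's kind, in the IAO basis, at B3LYP-D3(BJ)/ma-def2-SVP (with p functions on hydrogen).

How far have the bonds come at the saddle point? The breaking bond stands at a bond order of 0.14 for C3-C7 at the transition state, and C3-C7 has made 85% of its change in bond order. Around the departing carbon you find a bond order of 1.85 for O6-C3 and a bond order of 1.84 for C3-O2. Around C5 the optimised structure has a bond order of 1.48 for C7-C5 and a bond order of 1.40 for C5-O4. What shape does the path take? The path runs in one stage. The blind forecast that the transition state would be late holds: this is a late transition state.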